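`CC(C)/[CH:3]=[S+:7]/[O-:5].Fc1ccccc1[CH:8]=[CH2:2]`

The partner `CC(C)/[CH:3]=[S+:7]/[O-:5]` carries an isopropyl group on C3, which is doubly bonded to S7, and S7 bears O5. The alkene has a methylene end, C2, and a substituted end, C8. In `CC(C)/[CH:3]=[S+:7]/[O-:5].Fc1ccccc1[CH:8]=[CH2:2]>>CC(C)[C@@H:3]1[S:7][O:5][C@H:8](c2ccccc2F)[CH2:2]1` the bond C3-C2 forms and the bond O5-C8 forms, C3-S7 drops to a single bond, C2-C8 drops to a single bond, and a ring of five atoms closes through C3, S7, O5, C8 and C2. The two members share the partner on the sulfur side and differ in one group, the one on C8: a 2-fluorophenyl group in `[CH2:2]=[CH:8]c1ccccc1F`, a cyclobutyl group in `[CH2:2]=[CH:8]C1CCC1`. C8 is itself a reacting atom, the one at which O5-C8 forms, and C2 stands next to it, at the other end of the alkene double bond. What does this exchange do to the barrier? Does the new bond at C8 respond at the transition state, the new bond at C2, or both? How evenly do the two new bonds change in each member?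

As for the energies, barriers are counted from the separated molecules; unless something else is named they are given in electronic energy, in the gas phase, at ωB97M-V/def2-TZVP//B3LYP-D3(BJ)/def2-SVP. On the barrier itself, from the cyclobutyl member to the 2-fluorophenyl member the barrier in electronic energy above the separated molecules at ωB97M-V/def2-TZVP//B3LYP-D3(BJ)/def2-SVP in the gas phase goes down by 2.3 kcal/mol, from 17.7 kcal/mol to 15.4 kcal/mol. For comparison, the barrier in electronic energy above the separated molecules at B3LYP-D3(BJ)/def2-SVP in the gas phase for the cyclobutyl member, 6.7 kcal/mol, is higher than that for the 2-fluorophenyl member, 3.8 kcal/mol.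

The transition states come next, with the bonds taken one at a time. Throughout, by bond order is meant the Wiberg bond order in the IAO basis, at B3LYP-D3(BJ)/def2-SVP. The exchanged group stands on C8, and the bond to ask about is O5-C8, the new bond at that carbon. O5-C8 at the transition state of the cyclobutyl member, 2.30 Å, is shorter than that bond at the transition state of the 2-fluorophenyl member, 2.48 Å. The partner bond then is C3-C2, the new bond at the neighbouring carbon. C3-C2 at the transition state of the cyclobutyl member, 2.18 Å, is longer than that bond at the transition state of the 2-fluorophenyl member, 2.11 Å. Within the 2-fluorophenyl member the two new bonds can be set against each other: at the transition state of the 2-fluorophenyl member, C3-C2 is further along than O5-C8. How evenly do the bonds change? The synchronicity at the transition state of the 2-fluorophenyl member, 0.60, is smaller than that at the transition state of the cyclobutyl member, 0.80. How far have they come overall? The mean share of their change in bond order that the two forming bonds have made at the transition state of the cyclobutyl member, 33%, and that at the transition state of the 2-fluorophenyl member, 32%, are about the same, and the transition state is early in both members. The step ends in the ring compounds `CC(C)[C@H:3]1[CH2:2][C@@H:8](c2ccccc2F)[O:5][S:7]1` and `CC(C)[C@H:3]1[CH2:2][C@@H:8](C2CCC2)[O:5][S:7]1`, and the calculation sets the two sides against each other in energy: the reaction energy in electronic energy between the separate, relaxed molecules of the two sides at ωB97M-V/def2-TZVP//B3LYP-D3(BJ)/def2-SVP in the gas phase for the 2-fluorophenyl member, -36.7 kcal/mol, is higher than that for the cyclobutyl member, -39.0 kcal/mol. Does the C3-C2 distance at the transition state go along with the barrier here?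

In this pair the lower barrier in electronic energy above the separated molecules at ωB97M-V/def2-TZVP//B3LYP-D3(BJ)/def2-SVP in the gas phase goes with the shorter C3-C2 distance at the transition state.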